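Two groups stand at the reacting atoms of `C=CC[N:4]=[N+:8]=[N-:1].COB(OC)[C:5]#[CH:2]>>C=CC[n:4]1[n:8][n:1][c:5](B(OC)OC)[cH:2]1`: an allyl group on N4, the azide nitrogen bonded to carbon, and a boron atom with two methoxy groups on C5, one of the two alkyne carbons.

As drawn, from left to right, this step is a 1,3-dipolar cycloaddition of an azide to an alkyne.

The azide is a chain of three nitrogens: N4 at the allyl end, N8 in the centre with a formal positive charge, and N1 at the open end with a formal negative charge. The other partner is a terminal alkyne, in which a triple bond joins C5 to C2, and C2 bears one hydrogen. Each end of the nitrogen chain gains a bond to one alkyne carbon: N4-C2 forms, linking the allyl-bearing nitrogen to the hydrogen-bearing carbon, and N1-C5 forms, linking the open end of the azide to the boron-bearing carbon. What is new in the product is a five-membered triazole ring, closed by these two bonds, with N8 between N4 and N1 and with C2 and C5 as its two carbons.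

On geometries from B3LYP-D3(BJ)/def2-SVP throughout: electronic energies in the gas phase, with barriers from the complex of the two partners. This step's barrier is 16.9 kcal/mol at B3LYP-D3(BJ)/def2-SVP and 21.1 kcal/mol at ωB97M-V/def2-TZVP: it moves by +4.2 kcal/mol. The class's own record, 34 steps computed alike: a median move of +3.9 kcal/mol, eight of ten from +3.1 kcal/mol to +5.0 kcal/mol: this step lies inside that span. Take the barrier at B3LYP-D3(BJ)/def2-SVP of a next step computed alike and add the median of its class; the barrier at ωB97M-V/def2-TZVP should lie within 1.1 kcal/mol of that: the sum lay that near in eight of ten or more of the steps counted. Taken as it is, this step's barrier at B3LYP-D3(BJ)/def2-SVP misses the one at ωB97M-V/def2-TZVP by 4.2 kcal/mol; the sum with the median, 20.8 kcal/mol, is 0.3 kcal/mol off, within the allowance. This step belongs to the 34 steps counted.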